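Looking at the two structures on the board, the forecaster thought at once of a group transfer running round a single ring of atoms. Let us retell that reasoning before we bring in any computed value.

The molecules are `NC=O` and `COC(C)C`, and the labelled reaction is `C[O:7][CH:5](C)[CH3:6].N[CH:9]=[O:8]>>C[CH:5]=[CH2:6].C[O:7][CH:9](N)[OH:8]`. As drawn, C6-H6 breaks and H6-O8 forms. C5-O7 breaks and O7-C9 forms. C9-O8 drops to a single bond, and C5-C6 rises to a double bond. The products are `C=CC` and `COC(N)O`.

The forecaster reasoned that two sturdy single bonds would have to be given up, one from carbon to oxygen in the ether and one from an unactivated methyl carbon to hydrogen. It reasoned that the amino group would make the carbonyl oxygen a willing taker of the hydrogen, and that the same donation would make the carbonyl carbon a reluctant acceptor of the incoming oxygen. The forecaster concluded that the step should cost energy overall. The forecaster inferred that the saddle point should look like the products, with the methyl hydrogen stretched away from its carbon and the ether linkage expected to be going. It expected a barrier of the kind it thought usual for uncatalysed cyclic transfers. For the hydrogen in flight, the forecaster pictured a position that should lie closer to the receiving oxygen than to the carbon left behind.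

Now we turn to the calculation, and we fix our names: partner A is `N[CH:9]=[O:8]`, which bears O8 and C9, and partner B is `C[O:7][CH:5](C)[CH3:6]`, which bears H6, C5, C6 and O7. At the saddle point the reacting atoms form a ring of six atoms, and the path runs in one stage.

We begin with the hydrogen on its way across. The optimised structure starts from a C6-H6 distance of 1.10 Å at the reactant end of the path, and at the saddle point we find a C6-H6 distance of 1.42 Å at the transition state. The forecast of 1.38 Å for C6-H6 came out 0.04 Å too short, which counts as a hit. On the oxygen side of the same hydrogen the geometry shows an H6-O8 distance of 1.21 Å. For this contact, the forecast of 1.22 Å for H6-O8 came out 0.01 Å too long, which counts as a hit. The two heavy-atom contacts complete the ring, with an O7-C9 distance of 1.88 Å and a C5-O7 distance of 1.99 Å.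

Next we ask how far the bonding has moved. A word on definitions: the charges are IAO charges and the bond orders are of Wiberg's kind, in the IAO basis, at B3LYP-D3(BJ)/def2-SVP. In these terms C6-H6 stands at 59% of its change in bond order at the transition state, and H6-O8 stands at 54% of its change in bond order. For the oxygen transfer, C5-O7 stands at 59% of its change in bond order, while O7-C9 stands at 44% of its change in bond order. Over the whole ring, on average the four forming and breaking bonds stand at 54% of their change in bond order. Concerning the place of the saddle point along the path, the blind forecast that the transition state would be late does not hold: the transition state is central.

What remains is the height of the climb, and here we need a convention: unless something else is named, an energy here is an electronic energy at ωB97M-V/def2-TZVP on geometries from B3LYP-D3(BJ)/def2-SVP in the gas phase, and a barrier is counted from the complex of the two partners. Between the ends, the computed path has a reaction energy of 20.7 kcal/mol in electronic energy between the minima at the two ends of the path at ωB97M-V/def2-TZVP//B3LYP-D3(BJ)/def2-SVP in the gas phase. For the climb itself we obtain a 67.6 kcal/mol barrier in electronic energy above the complex of the two partners at ωB97M-V/def2-TZVP//B3LYP-D3(BJ)/def2-SVP in the gas phase. The blind forecast of 48.0 kcal/mol for the barrier in electronic energy above the complex of the two partners at ωB97M-V/def2-TZVP//B3LYP-D3(BJ)/def2-SVP in the gas phase came out 19.6 kcal/mol too low.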